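`[CH2:7]=[S+:4][O-:1].C[C:6](C)=[CH:9]C(F)F`

Five atoms make up the ring in which the bonds change: C7, S4 and O1 in one molecule, C6 and C9 in the other. The reaction as drawn is `[CH2:7]=[S+:4][O-:1].C[C:6](C)=[CH:9]C(F)F>>C[C:6]1(C)[CH2:7][S:4][O:1][C@@H:9]1C(F)F`. The step drawn here, read from left to right, is a 1,3-dipolar cycloaddition of a sulfine (a thiocarbonyl oxide) to an alkene.

On the left of the arrow, C7 is a methylene end, doubly bonded to S4. S4 bears a formal positive charge and O1 a formal negative charge. In the alkene, C6 carries two methyl groups, and C9 carries a hydrogen and the difluoromethyl group. C6 and C9 are joined by the double bond.

On the right of the arrow, C7 is joined to C6 and O1 to C9, so the five atoms close into a saturated ring in which sulfur and oxygen stand side by side. Two bonds form, C7-C6 and O1-C9. C7-S4 drops to a single bond, and C6-C9 drops to a single bond. S4-O1 is drawn single on both sides, and the formal charges on S4 and O1 are gone in the ring. The two methyl groups stay on C6, and the difluoromethyl group stays on C9.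

To follow the path, take the two pairs of atoms that have to join: C7 with C6, and O1 with C9. Unless something else is named, an energy here is an electronic energy at B3LYP-D3(BJ)/def2-SVP in the gas phase, and a barrier is counted from the complex of the two partners. By bond order is meant the Wiberg bond order in the IAO basis, by charge the IAO charge. Where do the pairs C7-C6 and O1-C9 stand close to the reactant end of the stretch in which the bonds change? At 1% of the stretch of the path in which the bonds change the electronic energy at B3LYP-D3(BJ)/def2-SVP in the gas phase is 8.2 kcal/mol above the complex of the two partners, with C7-C6 at 2.71 Å (bond order 0.05), O1-C9 at 2.54 Å (0.05).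

Where on that stretch does the transition state lie? The transition state comes at 42% of the stretch of the path in which the bonds change. Judged by how far the bond changes have come, the transition state is early. The path has a single stage.

How high is the transition state? The climb comes out as an 18.5 kcal/mol barrier in electronic energy above the complex of the two partners at B3LYP-D3(BJ)/def2-SVP in the gas phase. Beside it stands a 27.1 kcal/mol barrier in electronic energy above the complex of the two partners at ωB97M-V/def2-TZVP//B3LYP-D3(BJ)/def2-SVP in the gas phase.

Where do the pairs C7-C6 and O1-C9 stand on the far side of the transition state? At 49% of the stretch of the path in which the bonds change the electronic energy at B3LYP-D3(BJ)/def2-SVP in the gas phase is 17.9 kcal/mol above the complex of the two partners, with C7-C6 at 2.09 Å (bond order 0.49), O1-C9 at 2.16 Å (0.38). The point at 49% of that stretch is not the path's end: its energy stands 54.2 kcal/mol above the minimum at the product end of the path. For the step as a whole, the calculation gives a -36.3 kcal/mol reaction energy in electronic energy between the minima at the two ends of the path at B3LYP-D3(BJ)/def2-SVP in the gas phase. Oxidised sulfur needs a larger basis than def2-SVP. On the same geometries the more reliable ωB97M-V/def2-TZVP gives this step a reaction energy of -30.0 kcal/mol.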